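Let us look at what sits around the reacting atoms. In `O=[C:4](O)[NH2:5]` the carbon C4 carries a carbonyl oxygen, a hydroxyl group and the amino nitrogen N5. In `CO[C:1](C)=[CH2:6]` the carbon C1 bears a methoxy group and a methyl group, and its partner in the double bond, C6, is a plain methylene end. The product is `CO[C:1](C)([C:4](=O)O)[CH2:6][NH2:5]`. Setting the drawings side by side, we read off the changes: C1-C4 forms, C6-N5 forms, C4-N5 breaks, and C1-C6 drops to a single bond. The four reacting atoms make a ring of four atoms at the transition state.

What would one expect from the structures alone? The forecaster reasoned that the lone pair on N5 is shared with the carbonyl group and that this sharing would have to be given up as C4-N5 stretches. It also thought that the methoxy group would make C6 the electron-rich terminus and C1 the electron-poor one, and that C4 would be electron-poor as well. The forecaster judged this to be the wrong pairing, so it expected scant help from charge transfer and a very high barrier. For the geometry, the forecaster pictured C4-N5 as strongly stretched with the greater part of its bond order gone. It expected C1-C4 to remain long with only a small share of its final bond order, so it concluded that C4-N5 would be the bond further along at the saddle point.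

The saddle point and the energies are the RGD1 data set's: electronic energies at B3LYP-D3/TZVP in the gas phase, each side as the set optimised it, each molecule on its own. The set assigned the saddle point to this reaction with a trained classifier and reports no path followed from it at a DFT level. Bond orders (Wiberg, IAO basis) and IAO charges are ours, at B3LYP-D3(BJ)/def2-SVP on the set's geometries.

Now the geometry of the four-membered ring. The optimised saddle point has C1-C4 at 1.92 Å and C6-N5 at 1.97 Å and C4-N5 at 1.54 Å at the transition state. For the new carbon-carbon contact, the forecast of 2.20 Å for C1-C4 came out 0.28 Å too long. The forecast of 1.95 Å for C4-N5 came out 0.41 Å too long. How far has each bond come in bond order? In the calculation, C1-C4 stands at 50% of its change in bond order, and C4-N5 stands at 31% of its change in bond order. We also find a bond order of 0.46 for C6-N5, and the former double bond shows a bond order of 1.24 for C1-C6. Setting the breaking bond against the carbon-carbon bond: the forecast that C4-N5 would be further along than C1-C4 at the transition state does not hold: at the transition state, C4-N5 is less advanced than C1-C4; by the shares of their change, 50% for C1-C4 and 31% for C4-N5. Over the whole ring, the three forming and breaking bonds have made 42% of their change in bond order on average, and the saddle point is central.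

Only now do we ask how high the climb is. The calculation gives a 56.3 kcal/mol barrier above the separate reactants. As for that height, the blind forecast of 62.0 kcal/mol for the barrier came out 5.7 kcal/mol too high. Comparing the two sides, we have a reaction energy that comes to -12.2 kcal/mol. The way back then faces a reverse barrier of 68.5 kcal/mol above the product. A second calculation, at the more reliable ωB97M-V/def2-TZVP//B3LYP-D3(BJ)/def2-SVP and with each molecule at its lowest located minimum, gives this step a forward barrier of 71.3 kcal/mol.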